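Which groups stand on or next to the reacting atoms can be read straight from the reaction as drawn: `CC(C)O[C:7](=[O:4])[CH:10]=[C:2]=[O:8].C=C[CH:3]=[O:1]>>C=C[C@@H:3]1[O:4][C:7](OC(C)C)=[CH:10][C:2](=[O:8])[O:1]1`. The step drawn here, read from left to right, is a [4+2] cycloaddition of an alpha-oxoketene with a carbonyl compound to a 1,3-dioxin-4-one.

In the ketene `CC(C)O[C:7](=[O:4])[CH:10]=[C:2]=[O:8]`, the cumulated unit runs from O8 through C2 to C10. C2 carries its two double bonds and no further substituent. C10 carries one hydrogen and the ester carbon C7. C7 bears the carbonyl oxygen O4 and an isopropoxy group, and the isopropoxy group stands outside the list of changing bonds. The aldehyde `C=C[CH:3]=[O:1]` has C3 doubly bonded to O1, and C3 also bears one hydrogen and a vinyl group. The two carbons of that vinyl group carry no labels, and the double bond between them is drawn on both sides of the reaction.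

Two bonds form, each joining one molecule to the other. The new bond O4-C3 links the carbonyl oxygen of the ester to the aldehyde carbon. The new bond C2-O1 links the aldehyde oxygen to the ketene carbon. Within the ketene, C7-C10 rises to a double bond, O4-C7 drops to a single bond, and C10-C2 drops to a single bond. Within the aldehyde, C3-O1 drops to a single bond.

The product, `C=C[C@H:3]1[O:1][C:2](=[O:8])[CH:10]=[C:7](OC(C)C)[O:4]1`, has a new six-membered ring of four carbons and two oxygens. In it, C3 bears O4, O1, the vinyl group and its hydrogen and is drawn as a stereocentre; C7 bears O4 and the isopropoxy group; C2 bears O1 and the carbonyl oxygen O8.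

Barriers from the separated molecules, in electronic energy, in the gas phase, on geometries optimised at B3LYP-D3(BJ)/def2-SVP. +4.6 kcal/mol: by so much this step's barrier moves from B3LYP-D3(BJ)/def2-SVP, 2.5 kcal/mol, to B3LYP-D3(BJ)/def2-TZVP, 7.1 kcal/mol. For that change the class's median is +4.4 kcal/mol over 56 steps computed alike; eight of ten lie between +3.5 kcal/mol and +5.3 kcal/mol; this step lies inside that span. Add the class's median to a barrier at B3LYP-D3(BJ)/def2-SVP: in eight of ten or more of these steps the sum lay within 0.9 kcal/mol of the barrier at B3LYP-D3(BJ)/def2-TZVP; on a next step of the class allow for as much. This step's own sum, 6.9 kcal/mol, misses its barrier at B3LYP-D3(BJ)/def2-TZVP by 0.2 kcal/mol: within the allowance; taken as it is, the barrier at B3LYP-D3(BJ)/def2-SVP misses that at B3LYP-D3(BJ)/def2-TZVP by 4.6 kcal/mol; this step is itself among the 56 steps counted.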